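`COC(=O)[C:6]1=[C:9](c2ccccc2F)[N:4](C)[C:1](=[O:5])[C:10]1=[O:8]>>COC(=O)[C:6](/[C:9](c1ccccc1F)=[N:4]/C)=[C:10]=[O:8].[C-:1]#[O+:5]`

`COC(=O)[C:6]1=[C:9](OC(C)C)[N:4](C)[C:1](=[O:5])[C:10]1=[O:8]>>COC(=O)[C:6](/[C:9](OC(C)C)=[N:4]/C)=[C:10]=[O:8].[C-:1]#[O+:5]`

Taken from left to right as drawn, each of the two reactions is a loss of carbon monoxide from a pyrrole-2,3-dione to an imidoylketene.

The single change between the two structures is the group on C9: a fluorinated benzene ring bound through a ring carbon in the 2-fluorophenyl member, an isopropoxy group bound through its oxygen in the isopropoxy member. Everything else in the drawing is shared by the two members. Left-hand side: one molecule, built on a five-membered ring of one nitrogen and four carbons. Going round that ring: C6, C9, N4, C1, C10, then back to C6. C1 carries O5 and C10 carries O8, both as carbonyl groups; C6 holds the methyl ester and N4 a methyl group. Right-hand side: two molecules, the open-chain imidoylketene and carbon monoxide, the latter made of C1 and O5. Two bonds are gone: N4-C1 and C1-C10 break, and that removes C1 from the ring. Between the remaining atoms, N4-C9 rises to a double bond, C10-C6 rises to a double bond, and C6-C9 drops to a single bond. C1-O5 is drawn double on the left-hand side and triple on the right-hand side. The changed group sits on C9 on both sides, directly on an atom whose bonds change. C9 is also next to N4, one end of the broken N4-C1, while C1-C10 lies further off.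

Lower means more negative or less positive, and a lower member is named only where the two differ by more than 1.0 kcal/mol; right-hand side less left-hand side, taken between the separate, relaxed molecules of the two sides: that is either member's reaction energy; only the level changes; the reaction energies stay electronic and in the gas phase; the structures of reactants and products were optimised once, at B3LYP-D3(BJ)/def2-SVP, and both levels use them.

The reaction energies at M06-2X/def2-TZVP are 28.4 kcal/mol (the 2-fluorophenyl member) and 29.8 kcal/mol (the isopropoxy member), so that the 2-fluorophenyl member lies 1.4 kcal/mol lower.

The 2-fluorophenyl member's reaction energy at ωB97M-V/def2-TZVP amounts to 28.4 kcal/mol, the isopropoxy member's to 30.3 kcal/mol, so that the 2-fluorophenyl member lies 1.9 kcal/mol lower.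

Subtracting the 2-fluorophenyl member's reaction energy from the isopropoxy member's gives the energy of a formal exchange: the isopropoxy member's reaction forwards, the 2-fluorophenyl member's backwards.

On going from M06-2X/def2-TZVP to ωB97M-V/def2-TZVP the reaction energy of the 2-fluorophenyl member shifts by 0.0 kcal/mol, the one of the isopropoxy member by +0.5 kcal/mol; the difference between the two changes by 0.5 kcal/mol, from +1.4 kcal/mol to +1.9 kcal/mol.

For this class the count runs over 252 pairs, which draw on 158 reactions: one reaction energy shifts by 0.3 kcal/mol and a pair's difference by 0.3 kcal/mol (median sizes); in eight pairs out of ten the difference changes by 0.6 kcal/mol at most; 190 pairs can be ranked at M06-2X/def2-TZVP, and at ωB97M-V/def2-TZVP the ranking is unchanged in 181, reversed in none and lost, as too close, in 9; this pair is one of the pairs counted for the class.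

Looking ahead to the next pair of this class, estimate the difference at ωB97M-V/def2-TZVP by the one at M06-2X/def2-TZVP; eight times out of ten the two lie within 0.6 kcal/mol; the ranking is kept in 181 of 190 ranked pairs; here the difference is no steadier than a single reaction energy, whose median shift is 0.3 kcal/mol against 0.3 kcal/mol; what is measured is the change of level, not the error of either level.

Carried over unchanged, this pair's difference would be off by 0.5 kcal/mol, within the 0.6 kcal/mol allowed; the ranking is the same both times: the 2-fluorophenyl member lies lower at M06-2X/def2-TZVP and at ωB97M-V/def2-TZVP.

How often such an estimate holds was counted on some computed cases of the class; for further cases it may hold less often.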